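How far along its path does the saddle point of the step `O=C1CCC[C:9](Cl)=[CH:4]1.C[C:3](=[O:10])[O:6][OH:2]>>O=C1CCC[C@:9]2(Cl)[C@H:4]1[O:2]2.C[C:3]([OH:10])=[O:6]` lie, and how does that position stand among the steps of its class?

Three bonds have to be made, C4-O2, C9-O2 and H2-O10, and two have to be broken, O2-H2 and O2-O6. The reactants are the chlorinated cyclic ketone `O=C1C=C(Cl)CCC1` and the peracid `CC(=O)OO`; the products are the epoxide `O=C1CCC[C@@]2(Cl)O[C@@H]12` and the carboxylic acid `CC(=O)O`. As drawn, from left to right, this step is an epoxidation of an alkene by a peracid (the Prilezhaev reaction).

The ring of the ketone has six carbon atoms, one of them the carbonyl carbon. C4 and C9 are the two ends of its carbon-carbon double bond. C9 carries the chlorine atom and a ring methylene group. C4 carries a hydrogen atom and stands directly next to the carbonyl carbon of the ketone.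

In the peracid, a methyl group sits on C3, which also holds the doubly bonded O10 and the singly bonded O6. O6 is joined to O2, and O2 carries H2. The oxygen atom that passes to the alkene is O2: it parts from O6 and from H2, and it ends bonded to C4 and C9. H2 moves from O2 to O10 in the same step. C4-C9 drops to a single bond, and C4 and C9 stay joined to each other in the epoxide. On the peracid side, C3-O10 drops to a single bond and O6-C3 rises to a double bond. So O10, the carbonyl oxygen of the peracid, becomes the hydroxyl oxygen of the acid, and O6 becomes its carbonyl oxygen.

In the epoxide, C9 still carries the chlorine atom and the ring methylene group, and C4 still carries its hydrogen atom and the neighbouring carbonyl carbon. The methyl group on C3 stays in place throughout.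

How far have C4-O2, C9-O2, H2-O10, O2-H2 and O2-O6 come at the saddle point, and how does that compare with other steps of the same class?

At B3LYP-D3(BJ)/def2-SVP in the gas phase: electronic energies, counted from the complex of the two partners; a bond's progress is the share made of its change in Wiberg bond order between the path's two ends. 25.8 kcal/mol is the barrier, -45.7 kcal/mol the reaction energy. The saddle point has C4-O2 at 1.89 Å (bond order 0.42), C9-O2 at 2.16 Å (bond order 0.25), H2-O10 at 1.51 Å (bond order 0.21), O2-H2 at 1.04 Å (bond order 0.65) and O2-O6 at 1.92 Å (bond order 0.44). There the several forming and breaking bonds have come 33% of their way on the mean; in its class, 120 steps computed alike, the median is 28% and eight of ten lie between 23% and 32%: this step lies at the upper edge of that span, within a point of its end. Up to a reaction energy of -52.6 kcal/mol, their median, these steps make up the more downhill half, with saddle points at a median of 27%; the other half at 29%: in this class the bonds have come less far at the saddle points of the more downhill steps; this step is of the less downhill half. Taken class by class, 87 classes computed alike: the classes' saddle points lie at a median of 27% in the third with the most downhill median reaction energies (-107.9 kcal/mol to -31.5 kcal/mol), 39% in the middle third, 51% in the third at the uphill end (-9.5 kcal/mol to +39.7 kcal/mol); this step's class, at -52.6 kcal/mol, belongs to the first third; for related steps textbooks know this direction, the more downhill the earlier the saddle point, as the Hammond postulate. In this step's class the bonds have come within 5 points of the class's median in eight of ten or more of the steps: so much to allow for on a next step of the class; less far the more downhill that next step is.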